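When people quote "the barrier" of a step like this one, which number do they actually mean?

Let us start from the drawing, because the question only makes sense once we know what has to happen: `C[C:1]([CH3:7])=[C:2](C)[CH-:9][N+:3]#[C:6]c1ccc(Cl)cc1>>C[C:1](=[CH2:7])/[C:2](C)=[CH:9]\[N:3]=[CH:6]\c1ccc(Cl)cc1`. On the left, C7 is a methyl carbon that carries H7. It sits on C1, which bears another methyl group and is double-bonded to C2. C2 carries a methyl group of its own and is joined to C9. C9 has the formal negative charge and is attached to N3, which has the formal positive charge and is triple-bonded to C6. C6 carries the chlorophenyl ring.

As drawn, from left to right, this step is a [1,6] shift of hydrogen from a methyl group, cis to the dipole on the far carbon of the vinyl group, to the nitrile carbon of a C-vinyl nitrile ylide, giving a 2-azatriene.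

Read the two sides against each other. H7-C6 forms and H7-C7 breaks. C7-C1 rises to a double bond, C2-C9 rises to a double bond, C1-C2 drops to a single bond, and N3-C6 drops to a double bond.

That gives us several things to ask. How high is the saddle point between these two structures? Does the figure move when the structures stay put and the method of computing the energy changes? What happens to it in a continuum solvent? And where does the step end up?

We need one convention to start from: what follows is electronic energy at ωB97M-V/def2-TZVP on geometries from B3LYP-D3(BJ)/def2-SVP in the gas phase, with each barrier counted from the reactant at its lowest located minimum, wherever nothing else is named. On that footing, the saddle point lies at a 14.5 kcal/mol barrier above the reactant at its lowest located minimum, in electronic energy at ωB97M-V/def2-TZVP//B3LYP-D3(BJ)/def2-SVP in the gas phase.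

Now hold the geometries still and vary the level. The barrier in electronic energy above the reactant at its lowest located minimum in the gas phase, always with the saddle point and the minima on both sides as optimised at B3LYP-D3(BJ)/def2-SVP, comes to 11.5 kcal/mol at B3LYP-D3(BJ)/def2-SVP, 14.9 kcal/mol at M06-2X/6-311+G(d,p), 13.3 kcal/mol at ωB97X-D/6-311+G(d,p) and 14.5 kcal/mol at ωB97M-V/def2-TZVP.

Each of these can also be read as a shift from the level that optimised the structures. With B3LYP-D3(BJ)/def2-SVP as the reference, M06-2X/6-311+G(d,p)//B3LYP-D3(BJ)/def2-SVP gives a barrier, counted from the reactant at its lowest located minimum, that is 3.4 kcal/mol higher, in electronic energy in the gas phase. Likewise, with B3LYP-D3(BJ)/def2-SVP as the reference, ωB97X-D/6-311+G(d,p)//B3LYP-D3(BJ)/def2-SVP gives a barrier, counted from the reactant at its lowest located minimum, that is 1.8 kcal/mol higher, in electronic energy in the gas phase.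

Last come the continuum media, taken one at a time. To begin with, the barrier, counted from the reactant at its lowest located minimum, rises by 1.2 kcal/mol on the way from the gas phase into a conductor-like polarizable continuum model of acetonitrile, at B3LYP-D3(BJ)/def2-SVP, in electronic energy. Next, the barrier, counted from the reactant at its lowest located minimum, rises by 1.9 kcal/mol on the way from the gas phase into the SMD (solvation model based on density) continuum model of acetonitrile, at B3LYP-D3(BJ)/def2-SVP, in electronic energy. Then, the barrier, counted from the reactant at its lowest located minimum, moves by 0.7 kcal/mol on the way from the gas phase into a conductor-like polarizable continuum model of toluene, at B3LYP-D3(BJ)/def2-SVP, in electronic energy: the two values count as about the same. Finally, the barrier, counted from the reactant at its lowest located minimum, rises by 1.2 kcal/mol on the way from the gas phase into the SMD (solvation model based on density) continuum model of toluene, at B3LYP-D3(BJ)/def2-SVP, in electronic energy.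

That leaves the end of the path, the azatriene on the right of the drawing. The step has a reaction energy that comes to -26.8 kcal/mol between the minima at the two ends of the path, in electronic energy at ωB97M-V/def2-TZVP//B3LYP-D3(BJ)/def2-SVP in the gas phase. The calculation also shows a reaction energy that comes to -22.0 kcal/mol between the minima at the two ends of the path, in electronic energy at B3LYP-D3(BJ)/def2-SVP in the gas phase.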